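Seeing the two structures side by side, the forecaster thought of a carbonyl carbon walking across a three-carbon chain. Let us draw it on the board so that we all have the same atoms in view. The reactant is `C=[C:8]([C:7](N)=O)/[C:5](C)=[CH:9]/C` and the product is `C=[C:8]=[C:5](C)[C@H:9](C)[C:7](N)=O`. The amide carbon C7 sits on C8 at the start. In the product it sits on C9, which has become a carbon with four different neighbours. C7-C8 breaks and C7-C9 forms, and C5 is the atom between the two ends. C7, C8, C5 and C9 are the reacting atoms, and at the saddle point they form a ring of four atoms.

Now the forecast, briefly. The forecaster reasoned that the reactant should profit from the amide and the diene being conjugated, and that the product would give this up. It reasoned that the step should therefore cost energy. The forecaster argued that a shift of this type would be disfavoured by its orbitals, and that the carbonyl pi system could ease this only in part. A very high barrier was expected on those grounds. The forecaster inferred that a step costing energy should have a late transition state, with the look of the product. It pictured both partial bonds as stretched beyond an ordinary single bond, and it expected the forming bond to be somewhat tighter than the breaking one.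

We turn to the optimised saddle point and begin with geometry. For reference, the breaking bond starts with C7-C8 measuring 1.52 Å at the reactant end of the path, and the new bond ends with C7-C9 measuring 1.54 Å at the product end of the path. At the top of the path we find C7-C9 measuring 2.05 Å at the transition state. On this bond, the forecast of 2.05 Å for C7-C9 is exactly the calculated value and counts as a hit. Its partner comes with C7-C8 measuring 1.99 Å. The forecast of 2.20 Å for C7-C8 is 0.21 Å longer than the calculated value. The guess that the forming bond would be tighter than the breaking one does not hold: C7-C9 is slightly longer than C7-C8.

Next we ask what kind of motion carries the molecule over the top. The vibrational analysis yields a single imaginary frequency of 913i cm-1. Within that mode, C7-C8 makes up 54% of the stretching of the two forming and breaking bonds in the imaginary mode, and C7-C9 makes up 46% of the stretching of the two forming and breaking bonds in the imaginary mode.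

Then the height of the hill. A word on conventions is due here: barriers are counted from the minimum at the reactant end of the path; unless something else is named they are given in electronic energy, in the gas phase, at B3LYP-D3(BJ)/def2-SVP. Two other functionals on the same geometries give us a barrier of 90.4 kcal/mol in electronic energy above the minimum at the reactant end of the path at M06-2X/def2-TZVP//B3LYP-D3(BJ)/def2-SVP in the gas phase and, in turn, a barrier of 90.9 kcal/mol in electronic energy above the minimum at the reactant end of the path at ωB97M-V/def2-TZVP//B3LYP-D3(BJ)/def2-SVP in the gas phase. The geometry level itself has a barrier of 89.4 kcal/mol in electronic energy above the minimum at the reactant end of the path at B3LYP-D3(BJ)/def2-SVP in the gas phase. Set against that number, the blind forecast of 48.0 kcal/mol for the barrier in electronic energy above the minimum at the reactant end of the path at B3LYP-D3(BJ)/def2-SVP in the gas phase lies 41.4 kcal/mol under the calculated value. Between the two ends we have a reaction energy in electronic energy between the minima at the two ends of the path at B3LYP-D3(BJ)/def2-SVP in the gas phase that comes to 11.3 kcal/mol.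

What remains is how far the bonds have come at the saddle point. For the terms we use: by bond order is meant the Wiberg bond order in the IAO basis, by charge the IAO charge. The two bonds to C7 show a bond order of 0.38 for C7-C9 at the transition state and a bond order of 0.41 for C7-C8. Along the three-carbon backbone there is a bond order of 1.23 for C8-C5 next to a bond order of 1.24 for C5-C9. Expressed as progress, C7-C8 stands at 58% of its change in bond order, and C7-C9 stands at 41% of its change in bond order. Averaging them, the two forming and breaking bonds have made 50% of their change in bond order on average. As to where the saddle point lies on the path, the blind forecast that the transition state would be late does not hold: the saddle point is central.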